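Start at the reactant end of the path, before any bond has started to change. Two separate molecules stand there: the alkene `Fc1ccccc1[CH:2]=[CH2:4]` and the peracid `C[C:6](=[O:3])[O:5][OH:7]`. The whole step as drawn is `Fc1ccccc1[CH:2]=[CH2:4].C[C:6](=[O:3])[O:5][OH:7]>>Fc1ccccc1[C@H:2]1[CH2:4][O:7]1.C[C:6]([OH:3])=[O:5]`. As drawn, from left to right, this step is an epoxidation of an alkene by a peracid (the Prilezhaev reaction).

I go through it atom by atom, as I would any scheme on my desk. The alkene is a styrene with one fluorine on its benzene ring. Its vinyl group has two carbons. C2 carries one hydrogen and the benzene ring, and C4 is a plain methylene end with two hydrogens and no other group. The fluorine sits on the ring carbon next to the one that holds C2, the ortho position, and neither alkene carbon carries it directly.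

The peracid is peracetic acid. Read along its chain: a methyl group sits on C6, C6 has a double bond to the carbonyl oxygen O3 and a single bond to O5, O5 is joined to O7, and O7 carries H7.

Now the bonds. The C4-O7 bond forms and the C2-O7 bond forms, so O7 ends up bridging the two alkene carbons. The O7-O5 bond breaks, which takes O7 away from the peracid. H7 moves within the same molecule: the O7-H7 bond breaks and the H7-O3 bond forms. That makes three bonds formed and two broken. Three further bonds change their order as drawn: C4-C2 drops to a single bond, C6-O3 drops to a single bond, and O5-C6 rises to a double bond.

The product end again holds two molecules, the epoxide `Fc1ccccc1[C@H:2]1[CH2:4][O:7]1` and acetic acid `C[C:6](=[O:5])[OH:3]`. The epoxide is a three-membered ring of two carbons and one oxygen. In it, C2 bears the fluorinated ring, one hydrogen, O7 and C4, and it is drawn with a defined configuration. In the acetic acid, the two oxygens have swapped jobs: O5 is now the carbonyl oxygen and O3 carries the former H7. The benzene ring, the fluorine and the methyl group on C6 stay as they were.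

Where along this path does the saddle point lie?

Energies are electronic, at B3LYP-D3(BJ)/def2-SVP in the gas phase, counted from the complex of the two partners; how far a bond has come means the share made of its change in Wiberg bond order between the path's two ends. 20.9 kcal/mol is the barrier, -52.5 kcal/mol the reaction energy. At the saddle point C4-O7 measures 1.90 Å (bond order 0.41), C2-O7 measures 2.32 Å (bond order 0.19), H7-O3 measures 1.65 Å (bond order 0.15), O7-H7 measures 1.01 Å (bond order 0.71) and O7-O5 measures 1.83 Å (bond order 0.51). 27%: so far, on the mean, the several forming and breaking bonds have come at the saddle point; over 120 steps of the class, computed alike, the median is 28%, and the middle eight tenths run from 23% to 32%: this step lies inside that span. Up to a reaction energy of -52.6 kcal/mol, their median, these steps make up the more downhill half, with saddle points at a median of 27%; the other half at 29%: in this class the bonds have come less far at the saddle points of the more downhill steps; this step is of the less downhill half. Its class beside two others computed alike, in the order of their median reaction energies; each gives that median and the median of how far the bonds have come at the saddle points: this step's class, 120 steps: -52.6 kcal/mol, 28%; a four-electron ring opening of a 2H-oxete, 209 steps: -27.6 kcal/mol, 48%; a retro-hetero-Diels-Alder loss of carbon dioxide from a 3,6-dihydro-2-pyranone to a diene, 409 steps: -0.4 kcal/mol, 53%. On a next step of this step's class allow for 5 points to either side of the class's median: eight of ten or more of its steps lie within that; less far the more downhill that next step is.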